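Question: for the fragmentation `[NH2+]=[C-:5][O:9][CH2:3][CH2:4]C=O>>O=C[CH:4]=[CH2:3].N[CH:5]=[O:9]`, how high is the barrier at each of three levels of theory applied to one set of optimised geometries, and by how much does it move from level to level?

Answer. Start with the reactant `[NH2+]=[C-:5][O:9][CH2:3][CH2:4]C=O` as drawn. C5 carries a formal negative charge and is bonded to two heteroatoms: the positively charged nitrogen, drawn with a double bond to C5, and the oxygen O9. O9 links C5 to the methylene carbon C3. C3 is bonded to C4, and C4 bears the aldehyde group and the hydrogen H4. The chain from C5 through O9, C3 and C4 to H4 thus holds all the reacting atoms. In the products, the former H4 sits on C5. The bond C5-H4 forms, H4-C4 breaks and O9-C3 breaks. C5-O9 rises to a double bond and the bond from C5 to nitrogen drops to a single bond, which gives `N[CH:5]=[O:9]`. C4-C3 rises to a double bond next to the aldehyde group, which gives `[CH2:3]=[CH:4]C=O`. At the saddle point the reacting atoms form a ring of five atoms, made up of C5, O9, C3, C4 and H4.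

The saddle point and the minima on both sides of it were optimised at B3LYP-D3(BJ)/def2-SVP in the gas phase; every other level enters as a single point on those geometries. Two questions are open. What does the climb cost at each level? How does the number respond when the level is changed?

On the convention, what follows is electronic energy at B3LYP-D3(BJ)/def2-SVP in the gas phase wherever nothing else is named, with each barrier counted from the minimum at the reactant end of the path. For the barriers, on the geometries optimised at B3LYP-D3(BJ)/def2-SVP, the saddle point's and those of the minima on both sides, the barrier in electronic energy above the minimum at the reactant end of the path in the gas phase comes to 16.1 kcal/mol at B3LYP-D3(BJ)/def2-SVP, 16.3 kcal/mol at B3LYP/def2-SVP and 21.9 kcal/mol at ωB97M-V/def2-TZVP.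

The reaction energies come next, in the same order of levels. The geometry's own level yields a -28.0 kcal/mol reaction energy in electronic energy between the minima at the two ends of the path at B3LYP-D3(BJ)/def2-SVP in the gas phase. The single points at the second level lead to a -28.6 kcal/mol reaction energy in electronic energy between the minima at the two ends of the path at B3LYP/def2-SVP//B3LYP-D3(BJ)/def2-SVP in the gas phase. The single points at the third level lead to a -24.3 kcal/mol reaction energy in electronic energy between the minima at the two ends of the path at ωB97M-V/def2-TZVP//B3LYP-D3(BJ)/def2-SVP in the gas phase.

Now the shifts of the barrier against the geometry's own level. For the second level, in electronic energy in the gas phase, the change from B3LYP-D3(BJ)/def2-SVP to B3LYP/def2-SVP//B3LYP-D3(BJ)/def2-SVP moves the barrier, counted from the minimum at the reactant end of the path, by 0.2 kcal/mol, which counts as about the same. For the third level, in electronic energy in the gas phase, the change from B3LYP-D3(BJ)/def2-SVP to ωB97M-V/def2-TZVP//B3LYP-D3(BJ)/def2-SVP raises the barrier, counted from the minimum at the reactant end of the path, by 5.8 kcal/mol.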